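Question: which bonds are made and broken in the step `CC(C)/[CH:8]=[S+:1]/[O-:5].C/[CH:7]=[CH:9]/C(F)(F)F>>CC(C)[C@H:8]1[S:1][O:5][C@H:7](C)[C@H:9]1C(F)(F)F`, and how high is its barrier?

C8-C9 and O5-C7 have to be made, and no bond breaks outright: C8-S1 drops to a single bond and C9-C7 drops to a single bond. The two reactants show where these bonds come from. In `CC(C)/[CH:8]=[S+:1]/[O-:5]`, C8 carries an isopropyl group and one hydrogen and stands doubly bonded to S1. S1 bears a formal positive charge, O5 bears a formal negative charge, and the two are joined by a single bond. The chain C8, S1, O5 therefore offers two ends for new bonds, a carbon and an oxygen, with sulfur between them. In `C/[CH:7]=[CH:9]/C(F)(F)F`, C9 and C7 are the two carbons of the double bond. C7 carries a methyl group and C9 carries a trifluoromethyl group, and each of them keeps one hydrogen. The labels of the product say which end meets which: the carbon with the isopropyl group joins the carbon with the trifluoromethyl group, and the oxygen joins the carbon with the methyl group. Reading `CC(C)[C@H:8]1[S:1][O:5][C@H:7](C)[C@H:9]1C(F)(F)F` around its ring gives C8, S1, O5, C7, C9 and back to C8, so the ring as drawn has five members. All formal charges are gone from this structure: S1 is neutral and bonded to C8 and O5 by single bonds, and S1-O5 is drawn single on both sides of the arrow. C8, C7 and C9 are each drawn as stereocentres, each with one hydrogen and its own substituent. At the saddle point the reacting atoms form a ring of five atoms, and the transition state is exo. Endo and exo go by the alkene's methyl group here, and not by its trifluoromethyl group. What remains is the height of the barrier.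

Each number in a solvent rests on single points at the gas-phase geometries, in electronic energy at B3LYP-D3(BJ)/def2-SVP, and is set against the gas phase; the barrier is counted from the complex of the two partners; up to 0.5 kcal/mol counts as about the same. For this step the calculation gives a barrier of 15.4 kcal/mol in the gas phase. With the conductor-like model, acetonitrile raises the barrier by 0.5 kcal/mol; toluene raises it by 0.3 kcal/mol: both count as about the same as in the gas phase. With SMD, acetonitrile leaves the barrier unchanged to the tenth of a kcal/mol; toluene raises it by 0.2 kcal/mol: both count as about the same as in the gas phase. For each solvent the two continuum models, the conductor-like one and SMD, give barriers within 0.5 kcal/mol of each other. Charges are IAO charges. The labelled atoms are the carbon C8, the sulfur S1 and the oxygen O5 of the sulfur reactant and the alkene carbons C7 and C9; at them C8-C9 and O5-C7 form, and C8-S1 and C9-C7 drop to single bonds. The labelled atoms bear 0.45 e less charge, whatever its sign, at the transition state than at the reactant end of the path. Of every 100 steps computed alike whose labelled atoms bear over 0.10 e less charge, signs aside, at the transition state, acetonitrile in the conductor-like model lowers the barrier in 31, leaves it about the same in 35 and raises it in 34: this step is one of the 35 with about the same barrier; in SMD acetonitrile leaves this step's barrier about the same. A basis as small as def2-SVP describes oxidised sulfur poorly. B3LYP-D3(BJ)/def2-SVP puts this step's gas-phase barrier too low: on the same geometries ωB97M-V/def2-TZVP gives 23.7 kcal/mol.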